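`C[C:1]#[N+:2][CH2-:4].C/[CH:3]=[CH:6]/C1CCC1`

The question is what exchanging the cyclobutyl group on C6 for a cyanomethyl group does to the barrier of this ring closure and to its transition state.

The cyclobutyl member is drawn as `C[C:1]#[N+:2][CH2-:4].C/[CH:3]=[CH:6]/C1CCC1>>C[C:1]1=[N:2][CH2:4][C@@H:3](C)[C@@H:6]1C1CCC1`, and the cyanomethyl member as `C[C:1]#[N+:2][CH2-:4].C/[CH:3]=[CH:6]/CC#N>>C[C:1]1=[N:2][CH2:4][C@@H:3](C)[C@@H:6]1CC#N`. In both members C1 carries a methyl group and is bonded to N2, while C4 is a methylene end on N2 with a formal negative charge. On the alkene, C3 carries a methyl group in both members, and C6 carries the group that varies. The cyclobutyl group is a four-membered ring joined through one of its carbons. In the cyanomethyl group, a methylene carbon links the cyano group to the alkene. As drawn, the new bonds C1-C6 and C4-C3 form, C1-N2 drops from a triple to a double bond, and C6-C3 drops to a single bond. The drawn product holds a five-membered ring. The varied group therefore sits directly on an atom that gains a bond.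

The forecaster assumed that the three-atom partner would act as a strong nucleophile. It reasoned that the cyano group would withdraw density through the chain and make the alkene an improved partner. It thought that the branched attachment of the cyclobutyl group would hinder the approach of C1 to C6. The forecaster concluded that the cyanomethyl member should have the lower barrier, and it guessed a figure for the gap between the two.

The level is ωB97M-V/def2-TZVP//B3LYP-D3(BJ)/def2-SVP in the gas phase, the energies are given in electronic energy and a barrier is counted from the separated molecules, unless something else is named. On the order of the two members, the blind forecast that the cyanomethyl member would have the lower barrier holds: the barrier in electronic energy above the separated molecules at ωB97M-V/def2-TZVP//B3LYP-D3(BJ)/def2-SVP in the gas phase for the cyanomethyl member, 5.9 kcal/mol, is lower than that for the cyclobutyl member, 8.4 kcal/mol. The blind forecast of 1.5 kcal/mol for the gap by which the cyanomethyl member would lie below the other, both barriers taken in electronic energy above the separated molecules at ωB97M-V/def2-TZVP//B3LYP-D3(BJ)/def2-SVP in the gas phase, came out 1.0 kcal/mol too small, which counts as a hit. Read from one group on C6 to the other, the barrier in electronic energy above the separated molecules at ωB97M-V/def2-TZVP//B3LYP-D3(BJ)/def2-SVP in the gas phase of the cyclobutyl member lies 2.5 kcal/mol above that of the cyanomethyl member.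

The next thing to examine is the transition state of each member. Bond orders are Wiberg bond orders in the IAO basis and charges are IAO charges, at B3LYP-D3(BJ)/def2-SVP. On the position along the path, the transition state is early in both members. The question at C6 is how far C1-C6 has come beside C4-C3. C4-C3 and C1-C6 are about equally far along at the transition state of the cyanomethyl member, and C4-C3 and C1-C6 are about equally far along at the transition state of the cyclobutyl member. Across the four reacting carbons and the two forming bonds, the two members are about the same in the mean share of their change in bond order that the two forming bonds have made, the charge on C1, the charge on C4, the charge on C6, the charge on C3 and the synchronicity, all at the transition state.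

The step ends at the closed ring, with both new bonds in place. The reaction energy in electronic energy between the separate, relaxed molecules of the two sides at ωB97M-V/def2-TZVP//B3LYP-D3(BJ)/def2-SVP in the gas phase for the cyanomethyl member, -77.1 kcal/mol, and that for the cyclobutyl member, -77.4 kcal/mol, are about the same.

One further comparison of the barriers remains, taken at the level of the geometries, for the reader to set beside the first. The barrier in electronic energy above the separated molecules at B3LYP-D3(BJ)/def2-SVP in the gas phase for the cyclobutyl member, 5.5 kcal/mol, is higher than that for the cyanomethyl member, 3.0 kcal/mol.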